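Question: for the ring closure `C/[CH:7]=[CH:4]/[C:1](N)=[CH:6]/N>>C[C@H:7]1[C@H:6](N)[C:1](N)=[CH:4]1`, follow the path from the reactant end to the product end and say where the transition state lies and how high the barrier is.

Answer. At the reactant end stands the open chain `C/[CH:7]=[CH:4]/[C:1](N)=[CH:6]/N`. Its reacting carbons run in the sequence C6, C1, C4, C7. C6 carries an amino group and is drawn with a double bond to C1. C1 carries the second amino group and is drawn with a single bond to C4. C4 is drawn with a double bond to C7, and C7 carries the methyl group. C6 and C7 are the two ends of this chain of four carbons, and the drawing shows nothing between them.

The product is `C[C@H:7]1[C@H:6](N)[C:1](N)=[CH:4]1`. Here C6 and C7 are joined, so a ring of four atoms closes, made of C1, C4, C7 and C6. Four bonds change in the drawing. C6-C7 forms. C1-C6 drops to a single bond. C1-C4 rises to a double bond. C4-C7 drops to a single bond. Both amino groups and the methyl group stay on the carbons that held them at the start.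

Three questions are open. How does the distance between the two chain ends develop along the path? Where on the path does the transition state lie? How high is the barrier?

Two conventions come in at this point: bond orders are Wiberg bond orders in the IAO basis, and what follows is electronic energy at B3LYP-D3(BJ)/def2-SVP in the gas phase wherever nothing else is named, with each barrier counted from the minimum at the reactant end of the path.

The thing to look at in the molecule is the gap between C6 and C7, the only pair of atoms that is unbonded in the reactant and bonded in the product. The calculation gives one look at it on the way up: at 25% of the stretch of the path in which the bonds change the electronic energy at B3LYP-D3(BJ)/def2-SVP in the gas phase is 24.8 kcal/mol above the minimum at the reactant end of the path, with C6-C7 at 2.49 Å (bond order 0.18).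

Next comes the top of the profile and its place on the path. According to the calculation, the transition state lies at 55% of the stretch of the path in which the bonds change, and judged by how far the bond changes have come, the transition state is central. For the new bond itself, C6-C7 reaches half of its change at 55% of the stretch of the path in which the bonds change. As to the number of stages, the path has a single stage.

How high is the top? The calculation gives a barrier of 33.6 kcal/mol in electronic energy above the minimum at the reactant end of the path at B3LYP-D3(BJ)/def2-SVP in the gas phase. On the same geometries, the second level gives a barrier of 34.9 kcal/mol in electronic energy above the minimum at the reactant end of the path at ωB97M-V/def2-TZVP//B3LYP-D3(BJ)/def2-SVP in the gas phase.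

What remains is the product side of the path, where the ring of four atoms is close to its final form and the quantity to read is again the distance between C6 and C7. The calculation finds that at 98% of the stretch of the path in which the bonds change the electronic energy at B3LYP-D3(BJ)/def2-SVP in the gas phase is 18.0 kcal/mol above the minimum at the reactant end of the path, with C6-C7 at 1.69 Å (bond order 0.88).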